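I start with what the drawing gives me, group by group: `[BH3-:3][NH3+:6].COC(C[CH:9]=[O:7])OC>>[BH2:3][NH2:6].COC(C[CH2:9][OH:7])OC`. On the left, `[BH3-:3][NH3+:6]` is a very small molecule. The boron B3 carries three hydrogens and the nitrogen N6 carries three hydrogens, and the two atoms are joined to each other. There is no carbon anywhere in it. B3 is drawn with a formal minus charge and N6 with a formal plus charge. H3 is one of the hydrogens on B3, and H6 is one of the hydrogens on N6.

The other partner, `COC(C[CH:9]=[O:7])OC`, is an aldehyde. Its carbonyl carbon C9 bears one hydrogen, a double bond to O7 and a methylene group. That methylene group is joined to a carbon with one hydrogen and two methoxy groups, an acetal carbon. The acetal carbon therefore stands one carbon away from C9, and the two methoxy groups stand one atom beyond that. O7 is bonded to C9 alone.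

The step drawn here, read from left to right, is a transfer of two hydrogens from an amine borane to a carbonyl group.

Here is how I read the step. Two bonds form and two break. H6 goes from nitrogen to oxygen: H6-N6 breaks and the new bond H6-O7 forms. H3 goes from boron to carbon: B3-H3 breaks and the new bond H3-C9 forms. C9-O7 drops to a single bond. The carbonyl carbon C9 ends up with two hydrogens and O7 with one, and the aldehyde has become the alcohol `COC(C[CH2:9][OH:7])OC`. The methylene group, the acetal carbon and both methoxy groups come through exactly as drawn on the left. The other product is `[BH2:3][NH2:6]`, in which B3 and N6 each keep two hydrogens and stay joined to each other, with no formal charges drawn on them. The amine borane therefore gives up one hydrogen from each of its two reacting atoms' sides: the boron's hydrogen ends on the carbon, and the nitrogen's hydrogen ends on the oxygen. The four bonds H6-O7, H3-C9, H6-N6 and B3-H3 all change in the same step.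

At B3LYP-D3(BJ)/def2-SVP in the gas phase: electronic energies, counted from the complex of the two partners; a bond's progress is the share made of its change in Wiberg bond order between the path's two ends. The barrier comes to 11.1 kcal/mol, the reaction energy to -17.7 kcal/mol. The saddle point has H6-O7 at 1.37 Å (bond order 0.29), H3-C9 at 1.36 Å (bond order 0.46), H6-N6 at 1.15 Å (bond order 0.60) and B3-H3 at 1.39 Å (bond order 0.48). There the four forming and breaking bonds have come 41% of their way on the mean; in its class, 97 steps computed alike, the median is 38% and eight of ten lie between 35% and 41%: this step lies at the upper edge of that span, within a point of its end. These steps split at their median reaction energy, -15.3 kcal/mol: the more downhill half has its saddle points at a median of 38%, the other half at 39%: within a point of each other: in this class the two halves do not part; this step is of the more downhill half. Beside two other classes computed alike, from the most downhill on, each with its median reaction energy and the median of how far the bonds have come at its saddle points: 145 steps of the kind a 1,3-dipolar cycloaddition of an azide to an alkyne: -66.6 kcal/mol, 22%; this step's own class, 97 steps: -15.3 kcal/mol, 38%; 90 steps of the kind a retro-Diels-Alder loss of an alkyne from a 7-oxanorbornadiene to a furan: +11.2 kcal/mol, 60%. A next step of this step's class has 3 points to allow for around the class's median: eight of ten or more of its steps keep within that.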